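`C[C:8]1(C)[C:6](=O)[CH:7]=[C:3]1OC(F)(F)F`

Bonds to make and break, by label: C6-C8, C6-C7, C3-C8 and C7-C3, all four of them in this reaction: `C[C:8]1(C)[C:6](=O)[CH:7]=[C:3]1OC(F)(F)F>>C[C:8](C)=[C:3](OC(F)(F)F)[CH:7]=[C:6]=O`. As drawn, from left to right, this step is an electrocyclic ring opening of a cyclobutenone to a vinylketene.

The reactant, `C[C:8]1(C)[C:6](=O)[CH:7]=[C:3]1OC(F)(F)F`, is a four-membered carbon ring, and those four bonds are the whole of its perimeter. Going round it: C8 is a quaternary carbon, with two methyl groups on it and ring bonds to C6 and C3. C6 is the ketone carbon, doubly bonded to its oxygen and singly bonded to C8 and C7. C7 is the one ring carbon that carries a hydrogen. C3 carries a trifluoromethoxy group, attached through its oxygen, and the ring's carbon-carbon double bond runs between C7 and C3. So the oxygen substituent stands on one end of that alkene, and the two methyl groups stand on the ring carbon next to it.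

In the product, `C[C:8](C)=[C:3]([CH:7]=[C:6]=O)OC(F)(F)F`, the ring is gone. C6-C8 breaks, and no new connection between atoms forms. The other three bonds stay in place and change order. C6-C7 rises to a double bond, which gives C6 two double bonds, one to oxygen and one to C7: this is the ketene end of the chain. C3-C8 rises to a double bond, which makes C8, with its two methyl groups, the far end of the chain. C7-C3 drops to a single bond, and C3 still bears the trifluoromethoxy group.

Gas phase, electronic energies, barriers from the reactant at its lowest located minimum; the geometries come from B3LYP-D3(BJ)/def2-SVP.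

-0.9 kcal/mol: by so much this step's barrier moves from B3LYP-D3(BJ)/def2-SVP, 24.7 kcal/mol, to B3LYP-D3(BJ)/def2-TZVP, 23.8 kcal/mol.

The 578 steps of its class computed alike show -1.3 kcal/mol in the median for that change, eight of ten between -2.1 kcal/mol and -0.7 kcal/mol: this step lies inside that span.

For a next step of this class computed alike: add the class's median to the barrier at B3LYP-D3(BJ)/def2-SVP and allow for 0.8 kcal/mol: so near the sum came to the barrier at B3LYP-D3(BJ)/def2-TZVP in eight of ten or more of these steps.

For this step too the sum came within the allowance: 23.4 kcal/mol, 0.4 kcal/mol from its barrier at B3LYP-D3(BJ)/def2-TZVP.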